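`C1COC([C@H:6]([CH:4]=[CH2:3])[O:1][C:8]#[N:2])O1`

Two bonds carry this step: N2-C3 forms and O1-C6 breaks. In the reactant `C1COC([C@H:6]([CH:4]=[CH2:3])[O:1][C:8]#[N:2])O1`, the oxygen O1 of a cyanate group sits on C6, and C6 also bears a vinyl group, C4 and C3, and a dioxolane ring of five atoms. The nitrogen N2 stands at the free end of the cyanate group, joined to O1 through C8. In the product `C1COC(/[CH:6]=[CH:4]\[CH2:3][N:2]=[C:8]=[O:1])O1`, N2 is bonded to the methylene carbon C3, and O1 is bonded to C8 alone. The remaining bonds of the chain are redrawn accordingly. C8-O1 rises to a double bond and C6-C4 rises to a double bond. N2-C8, drawn triple in the cyanate, is drawn double in the isocyanate, and C4-C3 drops to a single bond. The dioxolane ring takes no part in any of these changes. At the saddle point the reacting atoms O1, C8, N2, C3, C4 and C6 form a ring of six atoms. The saddle point and the minima on both sides were optimised at B3LYP-D3(BJ)/def2-SVP in the gas phase; every other level enters as a single point on those geometries. How high is the barrier of this shift, and what energy separates the two sides? By how much does each number differ when another level is applied to the same structures? A convention comes before the energies: unless something else is named, an energy here is an electronic energy at B3LYP-D3(BJ)/def2-SVP in the gas phase, and a barrier is counted from the reactant at its lowest located minimum. For the geometry's own level the calculation finds a barrier in electronic energy above the reactant at its lowest located minimum at B3LYP-D3(BJ)/def2-SVP in the gas phase that comes to 14.8 kcal/mol. Beside it stands a reaction energy in electronic energy between the separate, relaxed molecules of the two sides at B3LYP-D3(BJ)/def2-SVP in the gas phase that comes to -30.4 kcal/mol. The next level in turn yields a barrier in electronic energy above the reactant at its lowest located minimum at M06-2X/6-31G(d)//B3LYP-D3(BJ)/def2-SVP in the gas phase that comes to 23.4 kcal/mol. As for the shift, set against B3LYP-D3(BJ)/def2-SVP, M06-2X/6-31G(d)//B3LYP-D3(BJ)/def2-SVP raises the barrier, counted from the reactant at its lowest located minimum, by 8.6 kcal/mol, both in electronic energy in the gas phase. The two sides are then separated by a reaction energy in electronic energy between the separate, relaxed molecules of the two sides at M06-2X/6-31G(d)//B3LYP-D3(BJ)/def2-SVP in the gas phase that comes to -24.1 kcal/mol. The third level returns a barrier in electronic energy above the reactant at its lowest located minimum at ωB97X-D/def2-SVP//B3LYP-D3(BJ)/def2-SVP in the gas phase that comes to 21.4 kcal/mol. Here, set against B3LYP-D3(BJ)/def2-SVP, ωB97X-D/def2-SVP//B3LYP-D3(BJ)/def2-SVP raises the barrier, counted from the reactant at its lowest located minimum, by 6.6 kcal/mol, both in electronic energy in the gas phase. The accompanying quantity is a reaction energy in electronic energy between the separate, relaxed molecules of the two sides at ωB97X-D/def2-SVP//B3LYP-D3(BJ)/def2-SVP in the gas phase that comes to -30.8 kcal/mol.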